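Here is the step in front of me: `C/[CH:1]=[CH:7]/[CH:6]=[CH:2]/Cl.C1CC([CH:3]=[O:4])C1>>C[C@@H:1]1[CH:7]=[CH:6][C@H:2](Cl)[C@H:3](C2CCC2)[O:4]1`. The forecaster thought at once of the carbon-oxygen pi bond of the aldehyde. It reasoned that this bond was strong. As drawn, from left to right, this step is a hetero-Diels-Alder reaction of a diene with a heterodienophile. Partner A is `C/[CH:1]=[CH:7]/[CH:6]=[CH:2]/Cl`, which bears C1, C2, C6 and C7, and partner B is `[O:4]=[CH:3]C1CCC1`, which bears C3 and O4.

I read the drawing now and commit to it. C1 and C2 are the two ends of the diene. C6 and C7 are its inner carbons. C1 carries the methyl group. C2 carries the chlorine. C3 carries the cyclobutyl group and is double-bonded to O4. Two bonds form: C2-C3 and C1-O4. C3-O4 drops to a single bond. C2-C6 drops to a single bond, and so does C7-C1. C6-C7 rises to a double bond. The product holds a six-membered ring with O4 in it. The four-membered ring of the cyclobutyl group is untouched as drawn. That is all I can read off the structures.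

Back to the forecaster. It judged the orbital match between partner B and partner A to be poor. It thought the methyl group on C1 raised the electron density of the diene only slightly. It reasoned that the cyclobutyl group did nothing to activate the carbonyl. The forecaster inferred a figure for the barrier from these points. It argued that the aldehyde carbon was the electrophilic end. It pictured C2 as the site where new carbon-carbon bonding was most favorable. It expected C2-C3 to be the short contact at the transition state and C1-O4 to remain long. The forecaster reasoned from the barrier and the overall energy of the reaction. It concluded that the transition state would be central.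

Now the calculation, one question at a time. What does the climb cost? Unless something else is named, an energy here is an enthalpy at ωB97M-V/def2-TZVP on geometries from B3LYP-D3(BJ)/def2-SVP in the gas phase and a barrier is counted from the separated molecules. I start with the price of bending the two partners. The 28.0 kcal/mol of electronic energy to distort partner A, the 13.0 kcal/mol of electronic energy to distort partner B and the electronic interaction energy of -24.5 kcal/mol between them add up to the barrier of 16.5 kcal/mol in electronic energy above the separated molecules at B3LYP-D3(BJ)/def2-SVP in the gas phase. The electronic distortion energy of partner B at B3LYP-D3(BJ)/def2-SVP in the gas phase, 13.0 kcal/mol, is smaller than that of partner A, 28.0 kcal/mol. I take the orbitals next. The gap from the HOMO of partner A to the LUMO of partner B at B3LYP-D3(BJ)/def2-SVP, 5.4 eV, is smaller than the gap from the HOMO of partner B to the LUMO of partner A at B3LYP-D3(BJ)/def2-SVP, 5.9 eV.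

Now the barrier itself. With the saddle point and the minima on both sides kept as optimised at B3LYP-D3(BJ)/def2-SVP, the barrier in enthalpy above the separated molecules in the gas phase comes to 17.6 kcal/mol at B3LYP-D3(BJ)/def2-SVP, 28.3 kcal/mol at B3LYP/6-31G(d), 21.4 kcal/mol at M06-2X/6-311+G(d,p), 15.9 kcal/mol at PBE0-D3(BJ)/def2-SVP and 23.0 kcal/mol at ωB97M-V/def2-TZVP. The blind forecast of 31.0 kcal/mol for the barrier in enthalpy above the separated molecules at ωB97M-V/def2-TZVP//B3LYP-D3(BJ)/def2-SVP in the gas phase came out 8.0 kcal/mol too high. Past the saddle point the step ends with a reaction energy that comes to -25.5 kcal/mol between the separate, relaxed molecules of the two sides, in enthalpy at ωB97M-V/def2-TZVP//B3LYP-D3(BJ)/def2-SVP in the gas phase.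

I go to the geometry. The optimised saddle point has a C2-C3 distance of 2.05 Å at the transition state. The forecast of 2.10 Å for C2-C3 came out 0.05 Å too long, which counts as a hit. The other new contact stands at a C1-O4 distance of 2.01 Å. The forecast of 2.50 Å for C1-O4 came out 0.49 Å too long. For scale, next come a C2-C3 distance of 1.54 Å at the product end of the path and a C1-O4 distance of 1.43 Å.

How far have the bonds come? The bond orders are of Wiberg's kind, in the IAO basis and the charges are IAO charges, at B3LYP-D3(BJ)/def2-SVP. The saddle point holds C2-C3 with a bond order of 0.46 at the transition state and C1-O4 with a bond order of 0.36. C2-C3 has made 48% of its change in bond order. C1-O4 has made 37% of its change in bond order. On average the two forming bonds stand at 42% of their change in bond order. I also note a synchronicity of 0.88 at the transition state. In the carbon chain of partner A I read C6-C7 with a bond order of 1.46 at the transition state, C2-C6 with a bond order of 1.36 and C7-C1 with a bond order of 1.40. The carbonyl of partner B has C3-O4 with a bond order of 1.41.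

Then I follow the charge. Partner A has given up 0.20 e of charge at the transition state, and partner B has taken up 0.20 e of charge at the transition state. The shape of the path comes next. The path has a single stage.

One question remains: where on that path does the saddle point lie? The blind forecast that the transition state would be central holds: this is a central transition state.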